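The forecaster thought at once of a four-centre addition, in which an alkane carbon-hydrogen bond would add across a carbon-nitrogen double bond of the cumulated system. The two reactants are `C[CH3:7]` and `N=[C:5]=[N:6]C=O`, and the product is `[H]/N=[C:5](/[NH:6]C=O)[CH2:7]C`. Read from the drawn structures, C7-C5 forms, N6-H7 forms and C7-H7 breaks. N6 carries the formyl group on both sides of the reaction, and C5 keeps its double bond to the other nitrogen.

The forecaster reasoned that nothing in ethane would help the breaking of its carbon-hydrogen bond, which it thought to be strong and unpolarised. It reasoned that no neighbouring group would stabilise a charge of either sign developing on C7. The forecaster argued that the formyl group should pull electron density from N6, so that N6 would be a poorer acceptor for the hydrogen and C5 would be a stronger electrophile. The forecaster judged ethane a very poor nucleophile, and it expected the small ring of reacting atoms to add a geometric penalty of its own. From this mismatch the forecaster inferred that the barrier should be very high. For the geometry, the forecaster pictured C7 and C5 within bonding approach but far from a finished single bond. It expected H7 to sit at a stretched distance from N6. The forecaster assumed a moderate driving force set against a strong bond to be broken, and it concluded that the transition state should be central.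

Bond orders (Wiberg, IAO basis) and IAO charges are ours, at B3LYP-D3(BJ)/def2-SVP on the geometries of the RGD1 data set. The saddle point and the energies are that set's own: electronic energies at B3LYP-D3/TZVP in the gas phase, each side as the set optimised it, each molecule on its own. The set assigned the saddle point to this reaction with a trained classifier, and it reports no path followed from it at a DFT level.

At the saddle point the reacting atoms C7, H7, N6 and C5 form a ring of four atoms. The new carbon-carbon contact is the natural place to begin, and the optimised structure has C7-C5 measuring 1.98 Å at the transition state. On this distance, the forecast of 2.15 Å for C7-C5 is 0.17 Å longer than the calculated value. The hydrogen comes next, and the same geometry shows N6-H7 measuring 1.34 Å. The forecast of 1.35 Å for N6-H7 is 0.01 Å longer than the calculated value and counts as a hit. The bond that H7 gives up completes the geometry, with C7-H7 measuring 1.35 Å.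

Lengths say where the atoms stand; the bond orders say what holds them. The analysis assigns a bond order of 0.44 for C7-C5 and a bond order of 0.34 for N6-H7. For the breaking bond it returns a bond order of 0.33 for C7-H7, and the fourth side of the ring shows a bond order of 1.32 for N6-C5. On how far each forming bond has come: C7-C5 has made 45% of its change in bond order, and N6-H7 has made 38% of its change in bond order. For the breaking bond, C7-H7 has made 66% of its change in bond order. Between the two bonds to H7, at the transition state, N6-H7 is less advanced than C7-H7. Over the whole set, the three forming and breaking bonds have made 50% of their change in bond order on average at the transition state. As to the position of the saddle point, the blind forecast that the transition state would be central holds: the transition state is central.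

The energies remain. For the reaction as a whole the data set has a -25.2 kcal/mol reaction energy. The way back from the amidine product meets a reverse barrier above the product that comes to 98.5 kcal/mol. In the forward direction the calculation finds a 73.2 kcal/mol barrier above the separate reactants. Here the blind forecast of 55.0 kcal/mol for the barrier lies 18.2 kcal/mol under the calculated value.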